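Which bonds have to be made and broken in `FC(F)C[C:4](CC(F)F)=[O+:2][O-:7]>>FC(F)C[C:4]1(CC(F)F)[O:7][O:2]1`, and what are the molecules on its two sides?

The step drawn here, read from left to right, is a closure of a carbonyl oxide to a dioxirane.

One bond has to be made: C4-O7 forms, between the carbon of the carbonyl oxide and its terminal oxygen. No bond breaks as drawn. C4-O2, the double bond of the left side, drops to a single bond. The left side is one molecule, the carbonyl oxide, with an open chain of C4, O2 and O7 and with O2 in the middle of that chain. O2 is drawn with a formal positive charge and O7 with a formal negative charge, and the molecule as a whole is neutral. O7 carries no substituent on the left side. The right side is one molecule, the dioxirane, which has a three-membered ring of one carbon and two oxygen atoms. No formal charge is drawn on it. C4 has one double bond and two single bonds on the left side, and four single bonds on the right side. Each of the two substituents at C4 is a fluorinated ethyl group: a methylene end bound to C4, then a terminal carbon bearing two fluorine atoms and one hydrogen. The two groups are identical as drawn.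

Geometries, harmonic frequencies and energies are all computed at B3LYP-D3(BJ)/def2-SVP in the gas phase; in this class one molecule becomes another; the two reaction energies told here are taken between the reactant and the product, each at its lowest located minimum, as the product side's energy less the reactant side's. In electronic energy the reaction energy is -19.0 kcal/mol, with zero-point energy -18.6 kcal/mol: this step's correction comes to +0.4 kcal/mol. Every vibration keeps some energy even at absolute zero, its zero-point energy, and the correction is the change of that energy; the number of molecules stays the same, so no free motion is traded for vibration: the correction comes from vibrations that have grown stiffer or softer. Taking every class together, over 17,607 computed steps in which one molecule becomes another, none larger than 26 non-hydrogen atoms, the correction has a median of 0.0 kcal/mol, and four in five lie between -0.9 kcal/mol and +1.9 kcal/mol; for any such step of a class not counted here the rule by the count of molecules lets the electronic reaction energy stand as the estimate; margin 1.9 kcal/mol. For the 32 steps counted in this class alone the correction has a median of +0.6 kcal/mol and spans +0.3 kcal/mol to +0.8 kcal/mol in four cases of five; the step told here stands inside that range. To estimate the reaction energy with zero-point energy of a further step of this class, add 0.6 kcal/mol to its electronic reaction energy and allow a margin of 0.3 kcal/mol (how far that range reaches from its median: at least four in five of the counted steps stay within that margin); what the margin covers is the correction's spread, not the error of a reaction energy. Here the rule by the count of molecules leaves -19.0 kcal/mol as it stands, and the calculation gives -18.6 kcal/mol: a gap of 0.4 kcal/mol, inside that rule's margin of 1.9 kcal/mol. The class's rule, worked likewise: -19.0 kcal/mol plus 0.6 kcal/mol gives -18.4 kcal/mol, and that lies 0.2 kcal/mol from the computed -18.6 kcal/mol, inside the class's margin of 0.3 kcal/mol; here the class's rule comes nearer.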